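Student: When somebody quotes "the barrier" for this step, which number do they mean?

Tutor: Start with the drawing, `O=c1o[cH:3][cH:6][cH:1][c:4]1C(F)(F)F.CS[C:9]#[CH:2]>>CS[C:9]1=[CH:2][C@:4]2(C(F)(F)F)C(=O)O[C@H:3]1[CH:6]=[CH:1]2`. On the six-membered ring, C4 carries the trifluoromethyl group and stands next to the carbonyl carbon, while C3 carries a hydrogen and stands next to the ring oxygen. On the other partner, C9 carries the methylthio group and C2 carries the terminal hydrogen.

The step drawn here, read from left to right, is a Diels-Alder reaction of a 2-pyrone with an alkyne.

The bonds C4-C2 and C3-C9 form, C1-C6 rises to a double bond, C2-C9 drops from a triple to a double bond, and C4-C1 and C6-C3 drop to single bonds.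

The forecaster reasoned that the price would be the pyrone's lost conjugation and the distortion of both partners. It reasoned that the trifluoromethyl group would pull density out of the pyrone and that the sulfur would push density into the alkyne, which should lower the barrier somewhat. Against that, the forecaster judged that the alkyne would be a poor partner geometrically and that its weak polarization would keep the two bonds forming fairly evenly. It expected a further cost at C4 as that carbon became quaternary. For the whole step, the forecaster reasoned that the two new bonds should outweigh the lost conjugation and the price of the bicyclic frame. It expected a release of energy that those two costs would reduce.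

Now to the calculation: what follows is electronic energy at ωB97M-V/def2-TZVP on geometries from B3LYP-D3(BJ)/def2-SVP in the gas phase wherever nothing else is named, with each barrier counted from the separated molecules. The climb to the saddle point comes out as a barrier of 19.8 kcal/mol in electronic energy above the separated molecules at ωB97M-V/def2-TZVP//B3LYP-D3(BJ)/def2-SVP in the gas phase. The blind forecast of 26.0 kcal/mol for the barrier in electronic energy above the separated molecules at ωB97M-V/def2-TZVP//B3LYP-D3(BJ)/def2-SVP in the gas phase was 6.2 kcal/mol too high.

That count has a zero, and the zero is a choice. The two partners can start as separated molecules, or from the complex they form at the reactant end of the path. Starting there, the same saddle point stands at a barrier of 25.3 kcal/mol in electronic energy above the complex of the two partners at ωB97M-V/def2-TZVP//B3LYP-D3(BJ)/def2-SVP in the gas phase. The two zeros can also be compared at the level of the geometries. Counted from the complex of the two partners the barrier in electronic energy at B3LYP-D3(BJ)/def2-SVP in the gas phase is 7.6 kcal/mol higher than counted from the separated molecules. One caution: in a basis of this size each partner borrows the other's basis functions once the two are close, which lowers the complex and the transition state by a few kcal/mol against the separated molecules (basis-set superposition).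

Next comes the level of theory, the second thing a quoted barrier depends on. Side by side, on the geometries optimised at B3LYP-D3(BJ)/def2-SVP, the saddle point's and those of the minima on both sides, the barrier in electronic energy above the separated molecules in the gas phase comes to 15.2 kcal/mol at B3LYP-D3(BJ)/def2-SVP, 19.0 kcal/mol at B3LYP-D3(BJ)/def2-TZVP, 18.0 kcal/mol at M06-2X/6-311+G(d,p), 15.8 kcal/mol at PBE0-D3(BJ)/def2-TZVP and 19.8 kcal/mol at ωB97M-V/def2-TZVP. Each of those entries can be read as a shift from the first one. Going from B3LYP-D3(BJ)/def2-SVP to B3LYP-D3(BJ)/def2-TZVP//B3LYP-D3(BJ)/def2-SVP, in electronic energy in the gas phase, raises the barrier, counted from the separated molecules, by 3.8 kcal/mol. Next, going from B3LYP-D3(BJ)/def2-SVP to M06-2X/6-311+G(d,p)//B3LYP-D3(BJ)/def2-SVP, in electronic energy in the gas phase, raises the barrier, counted from the separated molecules, by 2.8 kcal/mol. Then, going from B3LYP-D3(BJ)/def2-SVP to PBE0-D3(BJ)/def2-TZVP//B3LYP-D3(BJ)/def2-SVP, in electronic energy in the gas phase, moves the barrier, counted from the separated molecules, by 0.6 kcal/mol, which counts as about the same.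

Last comes the medium, in two solvents with two models each. For one solvent, going from the gas phase to a conductor-like polarizable continuum model of acetonitrile at B3LYP-D3(BJ)/def2-SVP, in electronic energy, raises the barrier, counted from the separated molecules, by 2.4 kcal/mol, and going from the gas phase to the SMD (solvation model based on density) continuum model of acetonitrile at B3LYP-D3(BJ)/def2-SVP, in electronic energy, raises the barrier, counted from the separated molecules, by 1.6 kcal/mol. For the other, going from the gas phase to a conductor-like polarizable continuum model of toluene at B3LYP-D3(BJ)/def2-SVP, in electronic energy, raises the barrier, counted from the separated molecules, by 1.2 kcal/mol, and going from the gas phase to the SMD (solvation model based on density) continuum model of toluene at B3LYP-D3(BJ)/def2-SVP, in electronic energy, moves the barrier, counted from the separated molecules, by 0.7 kcal/mol, which counts as about the same.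

That leaves the place where the step leads. The path has a reaction energy of -37.2 kcal/mol in electronic energy between the minima at the two ends of the path at ωB97M-V/def2-TZVP//B3LYP-D3(BJ)/def2-SVP in the gas phase. The step shows a reaction energy of -33.2 kcal/mol in electronic energy between the minima at the two ends of the path at B3LYP-D3(BJ)/def2-SVP in the gas phase. The two sides have a reaction energy of -42.7 kcal/mol in electronic energy between the separate, relaxed molecules of the two sides at ωB97M-V/def2-TZVP//B3LYP-D3(BJ)/def2-SVP in the gas phase. The blind forecast of -24.0 kcal/mol for the reaction energy in electronic energy between the separate, relaxed molecules of the two sides at ωB97M-V/def2-TZVP//B3LYP-D3(BJ)/def2-SVP in the gas phase was 18.7 kcal/mol too high.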